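What exactly is drawn? Start there and take nothing else on trust. The reaction as drawn is `C/[N+:1]([CH2-:4])=[CH:2]\[C:3](C)=O.C/[CH:6]=[CH:5]\CC#N>>C[N:1]1[CH2:4][C@@H:5](CC#N)[C@@H:6](C)[C@@H:2]1[C:3](C)=O`.

On the left, N1 carries a methyl group and two carbon neighbours. One of them, C4, is a methylene end with the formal negative charge; N1 itself has the formal positive charge. The other, C2, is tied to N1 by a double bond and carries one hydrogen and the carbonyl carbon C3, which bears a methyl group of its own. In the second partner, C6 and C5 share the double bond and each keeps one hydrogen. C6 carries a methyl group, and C5 a methylene group that ends in the cyano group.

On the right, C2-C6 and C4-C5 are new bonds, and C6-C5 and N1-C2 each drop to a single bond. The atoms N1, C4, C5, C6 and C2 then stand in one ring, with the methyl group still on N1 and the carbonyl group still on C2. Every atom on the left reappears on the right, and no bond is drawn as broken. The oxygen on C3 and the cyano group stay as they are on both sides.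

The step drawn here, read from left to right, is a 1,3-dipolar cycloaddition of an azomethine ylide to an alkene.

Numbers need their terms: the level is B3LYP-D3(BJ)/def2-SVP in the gas phase, the energies are given in electronic energy and a barrier is counted from the complex of the two partners, unless something else is named. By bond order is meant the Wiberg bond order in the IAO basis, by charge the IAO charge.

Now to the atoms themselves. Take the pairs C2 with C6 and C4 with C5. How far apart do they stand, and what does that position cost? 25% into the stretch of the path in which the bonds change, the electronic energy at B3LYP-D3(BJ)/def2-SVP in the gas phase stands at 8.0 kcal/mol above the complex of the two partners; C2-C6 is 2.64 Å long (bond order 0.11), C4-C5 is 2.58 Å long (0.13).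

Where, then, does the transition state lie? 44% of the stretch of the path in which the bonds change lies before the transition state. How high does it stand? The calculation finds a barrier that comes to 10.7 kcal/mol above the complex of the two partners, in electronic energy at B3LYP-D3(BJ)/def2-SVP in the gas phase, and beside it stands a barrier that comes to 12.8 kcal/mol above the complex of the two partners, in electronic energy at ωB97M-V/def2-TZVP//B3LYP-D3(BJ)/def2-SVP in the gas phase. How far have the two forming bonds come there? The two forming bonds have made 31% of their change in bond order at the transition state, on average: by that measure (under 40% early, over 60% late) it is early; where it lies on the way, in per cent of the stretch, is another measure. The path runs in one stage. The transition state is exo, with the methyl group on the alkene as the reference group, and s-cis at the carbonyl group on C2.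

Back to C2-C6 and C4-C5. What lengths and bond orders do they show beyond the transition state? 76% into the stretch of the path in which the bonds change, the electronic energy at B3LYP-D3(BJ)/def2-SVP in the gas phase stands at 6.7 kcal/mol below the complex of the two partners; C2-C6 is 2.07 Å long (bond order 0.66), C4-C5 is 1.80 Å long (0.83). The path goes on beyond the point at 76% of that stretch: the energy there is still 32.2 kcal/mol above the minimum at the product end of the path. The calculation gives a -38.9 kcal/mol reaction energy between the minima at the two ends of the path, in electronic energy at B3LYP-D3(BJ)/def2-SVP in the gas phase. For steps of this kind the more reliable ωB97M-V/def2-TZVP puts the reaction energy about 9 kcal/mol lower than B3LYP-D3(BJ)/def2-SVP does, which would make it about -48 kcal/mol for this step.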